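What sits on the reacting atoms can be read straight off the drawing: `CO[c:6]1[cH:1][cH:9]o[cH:4]1.C/[N:8]=[CH:7]/C1CC1>>CO[C:6]1=[CH:1][C@@H:9]2O[C@H:4]1[N:8](C)[C@@H:7]2C1CC1`. In the five-membered ring, C6 carries a methoxy group and stands beside C4, C1 stands between C6 and C9 and carries a hydrogen, and C4 and C9 each carry a hydrogen and are bonded to the ring oxygen. In the other molecule, N8 carries a methyl group, and C7 carries a cyclopropyl group and a hydrogen. Two bonds form, C9-C7 and C4-N8. C7-N8 drops to a single bond, C1-C6 rises to a double bond, and C9-C1 and C6-C4 drop to single bonds. The step drawn here, read from left to right, is a hetero-Diels-Alder reaction of a diene with a heterodienophile.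

What would have to be weighed before any calculation? The forecaster reasoned that the two new sigma bonds would repay only part of the aromatic stabilization lost by the ring. It argued that an imine with only a methyl on nitrogen and a cyclopropyl on carbon should be a poor dienophile. Both points would weigh on the barrier. The forecaster judged that the bridged product and the loss of the imine's conjugation would leave the reaction energy on the uphill side.

How high, then, is the saddle point? That question has no answer until the counting is agreed. What follows is electronic energy at ωB97M-V/def2-TZVP on geometries from B3LYP-D3(BJ)/def2-SVP in the gas phase, with each barrier counted from the separated molecules, wherever nothing else is named. The calculation arrives at a 30.9 kcal/mol barrier above the separated molecules, in electronic energy at ωB97M-V/def2-TZVP//B3LYP-D3(BJ)/def2-SVP in the gas phase. The blind forecast of 31.0 kcal/mol for the barrier in electronic energy above the separated molecules at ωB97M-V/def2-TZVP//B3LYP-D3(BJ)/def2-SVP in the gas phase turned out 0.1 kcal/mol too high, which counts as a hit.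

But is that the only barrier worth quoting? What does zero-point energy add? Counting it leaves a 32.3 kcal/mol barrier above the separated molecules, in electronic energy with zero-point energy at ωB97M-V/def2-TZVP//B3LYP-D3(BJ)/def2-SVP in the gas phase. Enthalpy is the next thing to ask about, and here the answer is a 31.6 kcal/mol barrier above the separated molecules, in enthalpy at ωB97M-V/def2-TZVP//B3LYP-D3(BJ)/def2-SVP in the gas phase. The barrier, counted from the separated molecules, moves by 0.7 kcal/mol when enthalpy takes the place of electronic energy at B3LYP-D3(BJ)/def2-SVP in the gas phase: the two values count as about the same.

Free energy needs closer questioning, because it comes in several forms. The harmonic form stands at a 45.4 kcal/mol barrier above the separated molecules, in free energy (harmonic, 1 atm) at ωB97M-V/def2-TZVP//B3LYP-D3(BJ)/def2-SVP in the gas phase. Does the treatment of the low modes matter? Handled after Grimme, they bring a 46.2 kcal/mol barrier above the separated molecules, in free energy (low modes after Grimme, 1 atm) at ωB97M-V/def2-TZVP//B3LYP-D3(BJ)/def2-SVP in the gas phase. And what reference is being used? The standard state is the reference concentration assigned to each dissolved species when its free energy is stated. On that footing the harmonic form comes to a 43.5 kcal/mol barrier above the separated molecules, in free energy (harmonic, 1 M) at ωB97M-V/def2-TZVP//B3LYP-D3(BJ)/def2-SVP in the gas phase. The Grimme treatment then stands at a 44.3 kcal/mol barrier above the separated molecules, in free energy (low modes after Grimme, 1 M) at ωB97M-V/def2-TZVP//B3LYP-D3(BJ)/def2-SVP in the gas phase.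

One question remains for the barrier: how much hangs on the method? With the saddle point and the minima on both sides kept as optimised at B3LYP-D3(BJ)/def2-SVP, the barrier in electronic energy above the separated molecules in the gas phase comes to 28.6 kcal/mol at B3LYP-D3(BJ)/def2-SVP, 37.5 kcal/mol at B3LYP/6-31G(d), 33.1 kcal/mol at B3LYP-D3(BJ)/def2-TZVP, 28.2 kcal/mol at PBE0-D3(BJ)/def2-TZVP and 30.9 kcal/mol at ωB97M-V/def2-TZVP. Taking the methods one at a time, with B3LYP-D3(BJ)/def2-SVP as the reference, B3LYP/6-31G(d)//B3LYP-D3(BJ)/def2-SVP gives a barrier, counted from the separated molecules, that is 8.9 kcal/mol higher, in electronic energy in the gas phase. Next, with B3LYP-D3(BJ)/def2-SVP as the reference, B3LYP-D3(BJ)/def2-TZVP//B3LYP-D3(BJ)/def2-SVP gives a barrier, counted from the separated molecules, that is 4.5 kcal/mol higher, in electronic energy in the gas phase. For the third, with B3LYP-D3(BJ)/def2-SVP as the reference, PBE0-D3(BJ)/def2-TZVP//B3LYP-D3(BJ)/def2-SVP moves the barrier, counted from the separated molecules, by no more than 0.4 kcal/mol, in electronic energy in the gas phase: the two values count as about the same.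

Where does the step lead? The optimisation yields a reaction energy that comes to 8.2 kcal/mol between the minima at the two ends of the path, in electronic energy at B3LYP-D3(BJ)/def2-SVP in the gas phase. The path ends with a reaction energy that comes to 1.8 kcal/mol between the minima at the two ends of the path, in electronic energy at ωB97M-V/def2-TZVP//B3LYP-D3(BJ)/def2-SVP in the gas phase. The two sides show a reaction energy that comes to -7.3 kcal/mol between the separate, relaxed molecules of the two sides, in electronic energy at ωB97M-V/def2-TZVP//B3LYP-D3(BJ)/def2-SVP in the gas phase. The blind forecast of 2.0 kcal/mol for the reaction energy in electronic energy between the separate, relaxed molecules of the two sides at ωB97M-V/def2-TZVP//B3LYP-D3(BJ)/def2-SVP in the gas phase turned out 9.3 kcal/mol too high.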